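What can be read off the drawn structures before any calculation? In `O=[C:9]=[CH:7]F`, C7 carries a fluorine and a hydrogen and is double-bonded to C9, and C9 carries the ketene oxygen. In `COCC[CH:2]=[O:1]`, C2 is the aldehyde carbon: it is double-bonded to O1 and carries a hydrogen and a two-carbon chain that ends in a methoxy group. The product `COCC[C@@H:2]1[O:1][C:9](=O)[C@@H:7]1F` holds a four-membered lactone ring. Two bonds must form, C7-C2 and C9-O1, and C7-C9 and C2-O1 each drop to a single bond.

What should happen, judging from these structures alone? The forecaster reasoned that C9 would be strongly electrophilic and that O1 would be the nucleophilic end of the aldehyde. It expected O1 to attack C9 first, so C9-O1 should change before C7-C2. The forecaster pictured C7-C2 closing in the same stage, with a single transition state and no intermediate between. The path should therefore run in one stage. The forecaster judged the aldehyde to be ordinary and unactivated, and it concluded that the barrier should be moderate. It assumed that the carbon-oxygen bond would be partly formed at the transition state and that the carbon-carbon bond would still be long. It concluded that the transition state would be central.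

What has to be known now is where the transition state lies along the path, what its energy is, and how the bonds change on the way. Any number needs its terms stated beforehand. Energies are given in electronic energy at B3LYP-D3(BJ)/def2-SVP in the gas phase, unless something else is named, and a barrier is counted from the complex of the two partners. Bond orders are Wiberg bond orders in the IAO basis and charges are IAO charges.

Take the place of the transition state. The transition state lies at 43% of the stretch of the path in which the bonds change. The things to look at in the molecule there are the two new contacts, between C7 and C2 and between C9 and O1. 43% into the stretch of the path in which the bonds change, the electronic energy at B3LYP-D3(BJ)/def2-SVP in the gas phase stands at 17.7 kcal/mol above the complex of the two partners; C7-C2 is 2.48 Å long (bond order 0.29), C9-O1 is 1.58 Å long (0.62). Its standing on the path: the blind forecast that the transition state would be central holds: judged by how far the bond changes have come, the transition state is central.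

How high is this point, and does the answer depend on the method? The calculation gives a 17.7 kcal/mol barrier in electronic energy above the complex of the two partners at B3LYP-D3(BJ)/def2-SVP in the gas phase. Alongside comes a 20.9 kcal/mol barrier in electronic energy above the complex of the two partners at ωB97M-V/def2-TZVP//B3LYP-D3(BJ)/def2-SVP in the gas phase. The blind forecast of 28.0 kcal/mol for the barrier in electronic energy above the complex of the two partners at B3LYP-D3(BJ)/def2-SVP in the gas phase came out 10.3 kcal/mol too high.

Do the two new bonds change together or one after the other? The measure to ask for is the place where each bond reaches the midpoint of its change. C9-O1 reaches half of its change at 37% of the stretch of the path in which the bonds change. C7-C2 reaches half of its change at 57% of that stretch. The blind forecast that C9-O1 would change before C7-C2 along the path has the numbers leaning in its favour: they put C9-O1 ahead, though not by enough on every measure for a firm call.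

What remains is the product end of the stretch, where the same two contacts and the energy are there to be read. 99% into the stretch of the path in which the bonds change, the electronic energy at B3LYP-D3(BJ)/def2-SVP in the gas phase stands at 21.7 kcal/mol below the complex of the two partners; C7-C2 is 1.61 Å long (bond order 0.92), C9-O1 is 1.38 Å long (0.99). One question is left, the course of the whole change. The blind forecast that the path would run in one stage holds: along the path the bonds change in one stage.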